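`C[C:7](C)=[S+:2][O-:6].C[C:9]#[CH:8]>>C[C:7]1(C)[S:2][O:6][C:9](C)=[CH:8]1`

`C[C:7](C)=[S+:2][O-:6].c1cncc([C:9]#[CH:8])c1>>C[C:7]1(C)[S:2][O:6][C:9](c2cccnc2)=[CH:8]1`

The two reactions drawn here belong to one class: read from left to right, each is a 1,3-dipolar cycloaddition of a sulfine (a thiocarbonyl oxide) to an alkyne.

Both the methyl member and the 3-pyridyl member start from the same sulfine, in which C7 carries two methyl groups and is double-bonded to S2, and S2 carries O6. As drawn, S2 has the positive formal charge and O6 the negative one. The partner in each reaction is a terminal alkyne, with a hydrogen on C8 and a triple bond between C8 and C9. Two bonds form in each reaction: C7-C8 and O6-C9. C7-S2 drops to a single bond, and C8-C9 drops to a double bond. The sulfur stays attached to both C7 and O6, so C7, S2, O6, C9 and C8 close into a five-membered ring. The one change is the group on C9, an atom that takes a new bond to O6. The methyl member has a methyl group there. The 3-pyridyl member has a 3-pyridyl group, a six-membered ring with one nitrogen, joined to C9 through a ring carbon with one carbon between it and that nitrogen. The products are `C[C:9]1=[CH:8][C:7](C)(C)[S:2][O:6]1` for the methyl member and `C[C:7]1(C)[CH:8]=[C:9](c2cccnc2)[O:6][S:2]1` for the 3-pyridyl member, each with the two methyl groups on C7 and a hydrogen on C8.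

The numbers compared are electronic energies in the gas phase; no structure is optimised anew for either level: the geometries are those of B3LYP-D3(BJ)/def2-SVP; gaps of 1.0 kcal/mol or less are left uncalled; for either member a barrier is the height above the separated molecules.

At B3LYP-D3(BJ)/def2-SVP one finds a barrier of 14.2 kcal/mol for the methyl member and of 12.2 kcal/mol for the 3-pyridyl member, a gap of 2.0 kcal/mol with the 3-pyridyl member as the lower.

At ωB97M-V/def2-TZVP the calculation gives 23.6 kcal/mol for the methyl member and 22.8 kcal/mol for the 3-pyridyl member; at 0.8 kcal/mol apart the two are too close to call.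

Going from B3LYP-D3(BJ)/def2-SVP to ωB97M-V/def2-TZVP, the barrier of the methyl member moves by +9.4 kcal/mol, that of the 3-pyridyl member by +10.6 kcal/mol; the 3-pyridyl member's barrier less the methyl member's makes a gap of -2.0 kcal/mol before the change and of -0.8 kcal/mol after, a move of 1.2 kcal/mol.

Among 562 counted pairs that 457 reactions of the class form, 10.3 kcal/mol is the median size of a barrier's move and 0.5 kcal/mol that of a gap's; eight of ten gaps move by 1.1 kcal/mol or less; among the 276 pairs with a called gap at B3LYP-D3(BJ)/def2-SVP the order is the same at ωB97M-V/def2-TZVP for 214, the other way round for none and too close to call for 62; this pair is among those counted.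

When a further pair of the class is taken up, the estimate of the gap at ωB97M-V/def2-TZVP is the gap at B3LYP-D3(BJ)/def2-SVP, to within 1.1 kcal/mol in eight cases of ten; against a gap's 0.5 kcal/mol, a barrier's own median move is 10.3 kcal/mol: twice as much or more; what is counted is what the change of level does to a pair's gap, not the error of either level.

The gap of this pair moves by 1.2 kcal/mol, which lies beyond the 1.1 kcal/mol that covers eight cases of ten; the pair's order, called at B3LYP-D3(BJ)/def2-SVP, comes too close to call at ωB97M-V/def2-TZVP.

How often such an estimate holds was counted on some computed cases of the class; for further cases it may hold less often.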